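The two partners can be read from their drawings. In `C[C:2]#[N+:5][S-:9]` a methyl group sits on C2, and the chain runs from C2 through N5 to S9, with a formal plus charge on N5 and a formal minus charge on S9. In `CO[CH:1]=[CH2:7]` a methoxy group sits on C1, and C7 is a methylene end. In `CO[C@H:1]1[C:2](C)=[N:5][S:9][CH2:7]1` C2 is bonded to C1 and S9 to C7, and the atoms C1, C2, N5, S9 and C7 make up a five-membered ring that carries the methyl group on C2 and the methoxy group on C1. Two bonds form, C2-C1 and S9-C7. C1-C7 drops to a single bond, and C2-N5 is drawn triple in the reactant and double in the product.

The saddle point of this step and the minima on both sides were optimised at B3LYP-D3(BJ)/def2-SVP in the gas phase; every other level is a single point on those geometries. How high is the barrier at the geometry's own level? What does each of the other levels give for this one saddle point? And how far does each of those numbers lie from the first?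

Energies are given in electronic energy at B3LYP-D3(BJ)/def2-SVP in the gas phase, unless something else is named, and a barrier is counted from the separated molecules. For this step the calculation finds a barrier in electronic energy above the separated molecules at B3LYP-D3(BJ)/def2-SVP in the gas phase that comes to 8.7 kcal/mol. The first single point brings a barrier in electronic energy above the separated molecules at B3LYP/def2-SVP//B3LYP-D3(BJ)/def2-SVP in the gas phase that comes to 16.4 kcal/mol. Next comes a barrier in electronic energy above the separated molecules at B3LYP-D3(BJ)/def2-TZVP//B3LYP-D3(BJ)/def2-SVP in the gas phase that comes to 11.4 kcal/mol. The saddle point then carries a barrier in electronic energy above the separated molecules at M06-2X/6-31G(d)//B3LYP-D3(BJ)/def2-SVP in the gas phase that comes to 12.5 kcal/mol, and the series closes with a barrier in electronic energy above the separated molecules at ωB97X-D/def2-TZVP//B3LYP-D3(BJ)/def2-SVP in the gas phase that comes to 15.6 kcal/mol.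

Now the step as a whole, from the two partners to the ring. Its starting figure is a reaction energy of -38.2 kcal/mol in electronic energy between the separate, relaxed molecules of the two sides at B3LYP-D3(BJ)/def2-SVP in the gas phase. The single points bring, in the same order, a reaction energy of -30.2 kcal/mol in electronic energy between the separate, relaxed molecules of the two sides at B3LYP/def2-SVP//B3LYP-D3(BJ)/def2-SVP in the gas phase. Next stands a reaction energy of -35.7 kcal/mol in electronic energy between the separate, relaxed molecules of the two sides at B3LYP-D3(BJ)/def2-TZVP//B3LYP-D3(BJ)/def2-SVP in the gas phase. Then comes a reaction energy of -43.8 kcal/mol in electronic energy between the separate, relaxed molecules of the two sides at M06-2X/6-31G(d)//B3LYP-D3(BJ)/def2-SVP in the gas phase, and the series closes with a reaction energy of -42.1 kcal/mol in electronic energy between the separate, relaxed molecules of the two sides at ωB97X-D/def2-TZVP//B3LYP-D3(BJ)/def2-SVP in the gas phase.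

What remains is the distance of each single point from the geometry's own level, for the barrier. Going from B3LYP-D3(BJ)/def2-SVP to B3LYP/def2-SVP//B3LYP-D3(BJ)/def2-SVP, in electronic energy in the gas phase, raises the barrier, counted from the separated molecules, by 7.7 kcal/mol. Next, going from B3LYP-D3(BJ)/def2-SVP to B3LYP-D3(BJ)/def2-TZVP//B3LYP-D3(BJ)/def2-SVP, in electronic energy in the gas phase, raises the barrier, counted from the separated molecules, by 2.8 kcal/mol. Then, going from B3LYP-D3(BJ)/def2-SVP to M06-2X/6-31G(d)//B3LYP-D3(BJ)/def2-SVP, in electronic energy in the gas phase, raises the barrier, counted from the separated molecules, by 3.8 kcal/mol. Finally, going from B3LYP-D3(BJ)/def2-SVP to ωB97X-D/def2-TZVP//B3LYP-D3(BJ)/def2-SVP, in electronic energy in the gas phase, raises the barrier, counted from the separated molecules, by 6.9 kcal/mol.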